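Let us put the two molecules on the board and read what sits on the atoms that react: `C[C:8](C)=[CH:7]N.C[NH:6][CH:3]=O>>C[C:8](C)([CH:3]=O)[C@@H:7](N)[NH:6]C`. On the left, C8 carries two methyl groups and is double-bonded to C7. C7 carries an amino group and one hydrogen. In the second molecule, N6 carries a methyl group and one hydrogen. N6 is bonded to C3, and C3 carries the oxygen and one hydrogen. On the left, C3 and C8 belong to different molecules, and so do N6 and C7. On the right, C8 holds four carbon neighbours: the two methyl carbons, C3 and C7. C7 now holds the amino group, N6, C8 and one hydrogen. The oxygen stays on C3, and the methyl group stays on N6.

So we can list the changes. C3-C8 forms and N6-C7 forms, N6-C3 breaks, and C8-C7 drops to a single bond. At the transition state the reacting atoms form a ring of four atoms. Its four sides are C3-C8, C8-C7, N6-C7 and N6-C3.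

What would one expect from these structures alone? The forecaster reasoned that C8 would attack C3 at the outset. The forecaster pictured the oxygen taking up electron density during that attack. It reasoned that N6 would let go of C3 only once the new carbon-carbon bond was substantially made. The forecaster expected N6 then to swing over to C7. The forecaster concluded that the path would run in two stages through one transition state. The forecaster judged that this transition state would be central. The forecaster argued that lone-pair donation from N6 would make C3 a poor electrophile. It reasoned that the two methyl groups on C8 would push the barrier up. The forecaster thought that a good carbon nucleophile and the internal handover of N6 would pull the other way.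

Now we turn to the calculation. What follows is electronic energy at B3LYP-D3(BJ)/def2-SVP in the gas phase wherever nothing else is named, with each barrier counted from the complex of the two partners. By bond order is meant the Wiberg bond order in the IAO basis. The three contacts to watch are C3-C8, N6-C7 and N6-C3. We read their lengths and bond orders, with the energy beside them. At 2% of the stretch of the path in which the bonds change the electronic energy at B3LYP-D3(BJ)/def2-SVP in the gas phase is 20.6 kcal/mol above the complex of the two partners, with C3-C8 at 2.43 Å (bond order 0.07), N6-C7 at 2.69 Å (0.00), N6-C3 at 1.40 Å (1.11).

Where on the path does the transition state lie? The transition state comes at 42% of the stretch of the path in which the bonds change. And how high does it stand? The calculation finds a barrier in electronic energy above the complex of the two partners at B3LYP-D3(BJ)/def2-SVP in the gas phase that comes to 46.0 kcal/mol. Beside it stands a barrier in electronic energy above the complex of the two partners at ωB97M-V/def2-TZVP//B3LYP-D3(BJ)/def2-SVP in the gas phase that comes to 46.4 kcal/mol. For the height, the blind forecast of 40.0 kcal/mol for the barrier in electronic energy above the complex of the two partners at B3LYP-D3(BJ)/def2-SVP in the gas phase came out 6.0 kcal/mol too low.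

How far have the contacts come at that point? At the transition state, N6-C7 is less advanced than C3-C8. At the transition state, C3-C8 is further along than N6-C3. The blind forecast that the transition state would be central holds: judged by how far the bond changes have come, the transition state is central.

Do the bonds change together or one after the other? We take the three contacts in turn. C3-C8 is half changed at 30% of the stretch of the path in which the bonds change; N6-C7 is half changed at 54% of that stretch; N6-C3 is half changed at 60% of that stretch. By this measure the forecast that N6 would let go of C3 and then swing over to C7 does not hold: N6-C7 is half formed shortly before N6-C3 is half broken. Along the path N6-C3 lags behind C3-C8. Regarding the sequence, the blind forecast that C3-C8 would change before N6-C7 along the path holds: along the path C3-C8 changes before N6-C7.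

How many stages does the path pass through? The forecast that the path would run in two stages does not hold: the path runs in one stage.

We move on beyond the saddle point and return to the board. The same three contacts are what we look at, along with the energy. At 74% of the stretch of the path in which the bonds change the electronic energy at B3LYP-D3(BJ)/def2-SVP in the gas phase is 27.6 kcal/mol above the complex of the two partners, with C3-C8 at 1.57 Å (bond order 0.89), N6-C7 at 1.63 Å (0.82), N6-C3 at 1.82 Å (0.46). The point at 74% of that stretch is not the path's end: its energy stands 20.4 kcal/mol above the minimum at the product end of the path. The calculation gives a reaction energy of 7.2 kcal/mol in electronic energy between the minima at the two ends of the path at B3LYP-D3(BJ)/def2-SVP in the gas phase.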